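The ring in which the bonds change is that of the six reacting atoms at the saddle point of `[CH2:1]=[CH:8][CH:2]=[CH2:5].C[C:6](C)=[CH:4]C(=O)C(F)(F)F>>C[C:6]1(C)[CH2:1][CH:8]=[CH:2][CH2:5][C@@H:4]1C(=O)C(F)(F)F`: C1, C8, C2, C5, C4 and C6. As drawn, from left to right, this step is a Diels-Alder reaction.

The diene `[CH2:1]=[CH:8][CH:2]=[CH2:5]` offers its two methylene ends, C1 and C5. In the partner `C[C:6](C)=[CH:4]C(=O)C(F)(F)F`, C6 carries two methyl groups and C4 carries the trifluoroacetyl group. Two bonds form: C1-C6 joins a methylene end to the dimethyl-substituted carbon, and C5-C4 joins the other methylene end to the carbon with the trifluoroacetyl group. C8-C2 rises to a double bond. C1-C8 drops to a single bond, C2-C5 drops to a single bond, and C6-C4 drops to a single bond. The product is `C[C:6]1(C)[CH2:1][CH:8]=[CH:2][CH2:5][C@@H:4]1C(=O)C(F)(F)F`. The transition state has the exo shape, with the trifluoroacetyl group as reference group, and its carbonyl group on C4 is s-cis.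

The saddle point and the minima on both sides were optimised at B3LYP-D3(BJ)/def2-SVP, and every other level is a single point on those geometries. How high is the barrier at each level, and how far do the numbers differ from one level to the next? The setting, unless another is named: electronic energy, B3LYP-D3(BJ)/def2-SVP, the gas phase, with a barrier measured from the separated molecules.

The optimisation level itself yields a barrier that comes to 14.2 kcal/mol above the separated molecules, in electronic energy at B3LYP-D3(BJ)/def2-SVP in the gas phase. A first single point gives a barrier that comes to 25.9 kcal/mol above the separated molecules, in electronic energy at B3LYP/def2-SVP//B3LYP-D3(BJ)/def2-SVP in the gas phase. A second single point, on the same basis set with another functional, gives a barrier that comes to 18.1 kcal/mol above the separated molecules, in electronic energy at ωB97X-D/def2-SVP//B3LYP-D3(BJ)/def2-SVP in the gas phase. The third changes functional and basis set and gives a barrier that comes to 17.1 kcal/mol above the separated molecules, in electronic energy at M06-2X/6-311+G(d,p)//B3LYP-D3(BJ)/def2-SVP in the gas phase.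

And the far end of the step, the product against the two starting molecules? The optimisation level assigns it a reaction energy of -39.5 kcal/mol between the separate, relaxed molecules of the two sides, in electronic energy at B3LYP-D3(BJ)/def2-SVP in the gas phase. The first single point returns a reaction energy of -28.5 kcal/mol between the separate, relaxed molecules of the two sides, in electronic energy at B3LYP/def2-SVP//B3LYP-D3(BJ)/def2-SVP in the gas phase. The second returns a reaction energy of -48.2 kcal/mol between the separate, relaxed molecules of the two sides, in electronic energy at ωB97X-D/def2-SVP//B3LYP-D3(BJ)/def2-SVP in the gas phase. The third returns a reaction energy of -42.8 kcal/mol between the separate, relaxed molecules of the two sides, in electronic energy at M06-2X/6-311+G(d,p)//B3LYP-D3(BJ)/def2-SVP in the gas phase.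

What is each shift against the optimisation level, taken in the same order? For the first single point, the term that separates the two levels is the dispersion term: at B3LYP-D3(BJ)/def2-SVP, in electronic energy, the D3(BJ) dispersion term lowers the barrier, counted from the separated molecules, by 11.7 kcal/mol. For the second single point, in electronic energy in the gas phase, the change from B3LYP-D3(BJ)/def2-SVP to ωB97X-D/def2-SVP//B3LYP-D3(BJ)/def2-SVP raises the barrier, counted from the separated molecules, by 3.9 kcal/mol. For the third, in electronic energy in the gas phase, the change from B3LYP-D3(BJ)/def2-SVP to M06-2X/6-311+G(d,p)//B3LYP-D3(BJ)/def2-SVP raises the barrier, counted from the separated molecules, by 2.9 kcal/mol.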